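`Clc1ccccc1[N:5]=[N+:2]=[N-:8].CC(=O)O[CH:6]=[CH2:9]`

How does an aryl azide join onto the carbon-carbon double bond of an alkene, and how high is the climb on the way?

Start with the ring of atoms in which the bonds change. It has five members: N5, N2 and N8 from the azide chain, and C6 and C9 from the alkene. The reaction as drawn, with those labels on the atoms, is `Clc1ccccc1[N:5]=[N+:2]=[N-:8].CC(=O)O[CH:6]=[CH2:9]>>CC(=O)O[C@H:6]1[N:8]=[N:2][N:5](c2ccccc2Cl)[CH2:9]1`. As drawn, from left to right, this step is a 1,3-dipolar cycloaddition of an azide to an alkene.

Now read the left-hand side atom by atom. In the azide, N5 carries the benzene ring, N2 stands in the middle of the chain, and N8 is the open end. The chlorine stands on the ring carbon next to the one bonded to N5. In the alkene, C6 carries the oxygen of the acetate group and one hydrogen, while C9 is a methylene end. On the right-hand side, N5 is bonded to C9 and N8 is bonded to C6, and the three nitrogens and two carbons make up one ring.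

Two bonds form, N5-C9 and N8-C6. C9-C6 drops to a single bond, and N5-N2 drops to a single bond. The acetate group stays on C6 and the benzene ring stays on N5.

You asked about the climb, and for that we leave the drawing. For the numbers ahead, here the level is B3LYP-D3(BJ)/def2-SVP in the gas phase, energies are told in electronic energy and a barrier is measured from the complex of the two partners, save where something else is named. Likewise, by bond order is meant the Wiberg bond order in the IAO basis, by charge the IAO charge.

Let us walk from the reactant end towards the product end. Where on the path does the transition state lie? In the calculation, 46% of the stretch of the path in which the bonds change lies before the transition state. Stay with N5-C9 and N8-C6 at that point of the path: at 46% of the stretch of the path in which the bonds change, the electronic energy at B3LYP-D3(BJ)/def2-SVP in the gas phase is 20.6 kcal/mol above the complex of the two partners, with N5-C9 at 2.10 Å (bond order 0.36), N8-C6 at 2.10 Å (0.38).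

How high is the barrier? The calculation gives a 20.6 kcal/mol barrier at B3LYP-D3(BJ)/def2-SVP in the gas phase, in electronic energy, above the complex of the two partners. Beside it stands a 23.5 kcal/mol barrier at ωB97M-V/def2-TZVP//B3LYP-D3(BJ)/def2-SVP in the gas phase, in electronic energy, above the complex of the two partners.

How far have the two forming bonds come at the transition state? The two forming bonds have made 38% of their change in bond order at the transition state, on average: by that measure (under 40% early, over 60% late) it is early; where it lies on the way, in per cent of the stretch, is another measure. The path runs in one stage.

Now look again at N5-C9 and N8-C6: at 100% of the stretch of the path in which the bonds change, the electronic energy at B3LYP-D3(BJ)/def2-SVP in the gas phase is 11.3 kcal/mol below the complex of the two partners, with N5-C9 at 1.56 Å (bond order 0.91), N8-C6 at 1.55 Å (0.93). At 100% of that stretch the path is not yet at its end: the energy there lies 6.8 kcal/mol above the minimum at the product end of the path. This step has a -18.1 kcal/mol reaction energy at B3LYP-D3(BJ)/def2-SVP in the gas phase, in electronic energy, between the minima at the two ends of the path.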